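The bonds to be made and broken carry their atom labels in the reaction as drawn: `C/[N:5]=[N+:1](\C)[N-:9]C1CC1.[CH:7]#[CH:6]>>C[N:5]1[N:1](C)[N:9](C2CC2)[CH:6]=[CH:7]1`. As drawn, from left to right, this step is a 1,3-dipolar cycloaddition of an azimine to an alkyne. The left side holds two separate molecules. The azimine `C/[N:5]=[N+:1](\C)[N-:9]C1CC1` is an open chain of three nitrogen atoms, with N5 and N9 at its ends and N1 in the centre. A double bond joins N5 to N1, N1 bears a formal positive charge, and N9 bears a formal negative charge. The other molecule, ethyne, `[CH:7]#[CH:6]`, consists of the two carbon atoms C7 and C6, joined by a triple bond, with one hydrogen on each. The right side holds one molecule, `C[N:5]1[N:1](C)[N:9](C2CC2)[CH:6]=[CH:7]1`, a five-membered ring of three nitrogen atoms and two carbon atoms. Two bonds form: N5-C7 joins one end of the nitrogen chain to one ethyne carbon, and N9-C6 joins the other end to the other carbon. No atom leaves either molecule, and no bond between two atoms is lost outright. N5-N1 drops to a single bond, and C7-C6 drops to a double bond. The product side carries no formal charges. Among the reacting atoms, N5 bears a methyl group, N1 bears a second methyl group, and N9 bears a cyclopropyl group. In this class two molecules become one; the geometries, the harmonic frequencies and the energies all come from one level, B3LYP-D3(BJ)/def2-SVP in the gas phase; both reaction energies are taken between the separate, relaxed molecules of the two sides, the reactant side's energy being taken off the product side's; 298.15 K, every species an ideal gas at 1 atm. The electronic reaction energy of this step, -56.6 kcal/mol, becomes -41.1 kcal/mol in free energy: the correction amounts to +15.5 kcal/mol. Two molecules end as one, so free motion has turned into vibration: the entropy term alone comes to +12.4 kcal/mol; zero-point energy and thermal enthalpy make up the other +3.1 kcal/mol of the correction. Leaving the class aside and counting all 22,021 computed steps in which two molecules become one, none larger than 28 non-hydrogen atoms, the middle one of the corrections is +18.1 kcal/mol; four in five stay between +16.1 kcal/mol and +19.7 kcal/mol; for a step whose class is not counted, that gives: electronic reaction energy plus 18.1 kcal/mol, margin 2.0 kcal/mol. The margin is too narrow for some kinds of joining, though, whose correction is only about 15 kcal/mol. +17.3 kcal/mol is the median correction of 413 counted steps of this one class; four in five of them lie from +15.5 kcal/mol to +18.9 kcal/mol; this step's own correction lies at the lower end of that range. With the class known, add 17.3 kcal/mol to a further step's electronic reaction energy to get the one in free energy, with a margin of 1.8 kcal/mol, as far as that range reaches from the median; both margins are on the correction between the two kinds of energy, neither on the level's own error. The coarser rule, worked on this step, gives -38.5 kcal/mol where the calculation has -41.1 kcal/mol: 2.6 kcal/mol apart, outside the coarser rule's margin of 2.0 kcal/mol. The class's rule on this step: -56.6 kcal/mol plus 17.3 kcal/mol gives -39.3 kcal/mol, 1.8 kcal/mol from the computed -41.1 kcal/mol, inside the class's margin of 1.8 kcal/mol; on this step the class's rule is the closer of the two.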